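Exam question: for the step `c1cccc2c1CN(C(c1c(O)[c:3]c(c(C3CC3)c1)OC[CH:4]=[CH2:2])=O)C2>>c1cccc2c1CN(C2)C(c1c(O)[c:3]2[C@@H:4]([CH2:2])COc2c(c1)C1CC1)=O`, which bonds change, how long are they at the transition state, and how large is the barrier?

One bond has to form, C4-C3, and none breaks as drawn. C2-C4 becomes single. C3 is a ring carbon that bears no hydrogen, and it lies between the ring carbon carrying the hydroxy group and the ring carbon carrying the ether oxygen of the allyl group. C4 is the inner alkene carbon, bonded to C2 and to the methylene next to that oxygen. Further round the aromatic ring stand a cyclopropyl group and an amide carbonyl group. In the product, C4 is a member of the new ring and carries C2 as a methylene with the unpaired electron, so the radical centre moves from C3 to C2. Read left to right, the step is a five-membered ring closure by an aryl radical onto an allyl group.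

How long is each of the two bonds at the saddle point? The alkene of the reactant has C2-C4 of length 1.32 Å in the path's first minimum. The saddle point has C4-C3 of length 2.35 Å at the saddle point and C2-C4 at 1.34 Å at the transition state. The ring-closed structure has a C4-C3 separation of 1.52 Å at the product end of the path and C2-C4 at 1.49 Å at the path's end.

How high is the step, and where does it finish? A neural network potential named OrbMol v2 produced both energies and geometries. For the energies, gas-phase free energy (298 K, 1 atm, Grimme's treatment of low modes) is meant, measured from the minimum at the start of the path. The ring closure faces a barrier that comes to 3.5 kcal/mol. For the whole step the calculation gives a reaction energy of -35.8 kcal/mol from one end of the path to the other. The barrier is that of a single starting conformer. The potential imitates ωB97M-V in def2-TZVPD.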